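A: The forecaster saw the drawn structures, the list of bonds that change, the level and the medium. It saw no energy, no length and no bond order.

B: What do the structures say by themselves?

A: The reactant is `C[O:9][C@@H:5](C)[CH2:6]O`. C5 carries the methoxy oxygen O9, a methyl group, H5 and the methylene carbon C6, which bears the hydroxyl group. In one step C5-C6 breaks, C5-H5 breaks and C6-H5 forms. The reacting atoms C5, H5 and C6 make a ring of three atoms. The products are `C[C-]=[O+]C` and `CO`.

B: How did the forecaster get from there to a barrier?

A: The forecaster reasoned that two bonds are given up while only one is gained. It reasoned that C5 would be left with two substituents and a lone pair, a carbon it expected to be poorly stabilised. The forecaster thought that the methoxy oxygen would help by lending a lone pair to C5. The forecaster held that the hydroxyl group on C6 would do nothing of note for the migration. From this costly balance it expected a very high barrier.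

B: And the look of the saddle point?

A: The forecaster concluded that the transition state would be late. The forecaster pictured H5 as mostly handed over, so that C5-H5 should be stretched beyond a normal bond and C6-H5 should be close to a finished one.

B: Then the geometry of the calculation.

A: The calculation starts from a C5-H5 distance of 1.11 Å at the reactant end of the path and a C5-C6 distance of 1.53 Å. At the saddle point it gives lengths of 1.44 Å for C6-H5 and 1.24 Å for C5-H5 and 2.35 Å for C5-C6 at the transition state. The vibration there has a single imaginary frequency of 1008i cm-1.

B: How far have the bonds changed?

A: A word on the terms: by bond order is meant the Wiberg bond order in the IAO basis, by charge the IAO charge, at B3LYP-D3(BJ)/def2-SVP. By that count C5-C6 stands at 53% of its change in bond order at the transition state, and C5-H5 stands at 35% of its change in bond order. For the new bond, C6-H5 stands at 34% of its change in bond order. As an overall figure, on average the three forming and breaking bonds stand at 41% of their change in bond order.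

B: Does O9 take part?

A: The calculation gives O9-C5 with a bond order of 1.13.

B: Now the energy. Under which convention?

A: For all that comes now, the level is ωB97M-V/def2-TZVP//B3LYP-D3(BJ)/def2-SVP in the gas phase and the energies are given in electronic energy, unless something else is named; a barrier is counted from the minimum at the reactant end of the path. The calculation gives a barrier of 83.7 kcal/mol in electronic energy above the minimum at the reactant end of the path at ωB97M-V/def2-TZVP//B3LYP-D3(BJ)/def2-SVP in the gas phase. For the whole step it gives a reaction energy of 60.9 kcal/mol in electronic energy between the minima at the two ends of the path at ωB97M-V/def2-TZVP//B3LYP-D3(BJ)/def2-SVP in the gas phase.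

B: Take the guesses one at a time. The barrier?

A: On the height, the blind forecast of 88.0 kcal/mol for the barrier in electronic energy above the minimum at the reactant end of the path at ωB97M-V/def2-TZVP//B3LYP-D3(BJ)/def2-SVP in the gas phase came out 4.3 kcal/mol too high.

B: The place of the saddle point?

A: On that, the blind forecast that the transition state would be late does not hold: the saddle point is central.

B: The two distances to H5?

A: For the forming bond, the blind forecast of 1.30 Å for C6-H5 at the transition state came out 0.14 Å too short, which counts as a hit. For the breaking bond, the forecast of 1.45 Å for C5-H5 came out 0.21 Å too long.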